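What could the forecaster see, and what was hidden from it? It saw the structures, the list of changing bonds and what was asked; it saw no number of the calculation. The reactant is `C/[C:9]([C:1]#N)=[CH:4]/[CH:2]=O`, and the products are `C[C:9]#[CH:4]` and `N#[C:1][CH:2]=O`. In the reactant C9 bears a methyl group and the cyano carbon C1, and C4 bears the aldehyde carbon C2. Between reactant and products C2-C1 forms, C9-C1 breaks and C2-C4 breaks. The four reacting atoms C9, C4, C2 and C1 make up a ring of four atoms at the saddle point.

What did the forecaster make of this? The forecaster reasoned that a four-centre fragmentation of this kind should be costly in itself. It reasoned that the reactant draws support from the conjugation of the cyano group, the double bond and the carbonyl group, and that this support would be given up before the saddle point. The forecaster thought the cyano group a good migrating unit, since its linear carbon could bridge two centres. It reasoned that the aldehyde carbon would welcome the incoming cyano carbon. The help from these groups was expected to be limited, so the forecaster expected a high barrier. The forecaster judged that the products would hold less bonding than the reactant, so the step should cost energy. The forecaster concluded that the transition state would therefore be late. The forecaster pictured the cyano carbon between its old and new partners, and it expected the new bond to C2 to be somewhat longer than the breaking bond to C9.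

Before any number is taken up, one has to know whose it is and of what kind.

Bond orders (Wiberg, IAO basis) and IAO charges are ours, at B3LYP-D3(BJ)/def2-SVP on the geometries of the RGD1 data set. The saddle point and the energies are that set's own: electronic energies at B3LYP-D3/TZVP in the gas phase, each side as the set optimised it, each molecule on its own. The set assigned the saddle point to this reaction with a trained classifier, and it reports no path followed from it at a DFT level.

Where does the cyano carbon stand at the saddle point? The geometry shows 1.79 Å for C2-C1 and 2.19 Å for C9-C1 and 1.65 Å for C2-C4 at the transition state. How do the two distances from C1 compare? On these two: C9-C1 at the transition state, 2.19 Å, is longer than C2-C1, 1.79 Å. A distance alone does not say what remains of a bond. The bond orders give a bond order of 0.60 for C2-C1 at the transition state and a bond order of 0.22 for C9-C1. The other breaking bond shows a bond order of 0.71 for C2-C4, and the bond inside the coming alkyne shows a bond order of 2.12 for C9-C4.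

How far has each bond come, counted as a share of its own change? For the migrating group: C9-C1 stands at 80% of its change in bond order, and C2-C1 stands at 58% of its change in bond order. For the bond between the two fragments: C2-C4 stands at 30% of its change in bond order. What does that give for the ring as a whole? On average the three forming and breaking bonds stand at 56% of their change in bond order. The spread among the bonds is expressed by a synchronicity of 0.76 at the transition state.

Does the charge show a carbanion-like cyano carbon meeting an electrophilic centre? The calculation gives C1 with a charge of -0.07 e at the transition state and C2 with a charge of 0.24 e.

How high is the saddle point? The calculation gives a 93.5 kcal/mol barrier above the reactant. What does the step cost between its two sides? The calculation gives a reaction energy that comes to 49.5 kcal/mol. For the way back the calculation gives a 44.0 kcal/mol reverse barrier above the separate products.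

Now the verdicts, item by item. On the forming bond: the blind forecast of 2.05 Å for C2-C1 at the transition state was 0.26 Å too long. On the breaking bond to the cyano carbon: the forecast of 1.95 Å for C9-C1 was 0.24 Å too short. On the position of the saddle point: the blind forecast that the transition state would be late does not hold: the transition state is central. On the energy: the blind forecast of 68.0 kcal/mol for the barrier was 25.5 kcal/mol too low.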